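Start with what the drawing shows: `CS(=O)(=O)/[CH:4]=[CH:2]/COC/[CH:5]=[CH:6]/[CH:7]=[CH2:8]>>CS(=O)(=O)[C@@H:4]1[CH2:8][CH:7]=[CH:6][C@@H:5]2COC[C@H:2]21`. The methylsulfonyl group sits on C4, one end of the C4-C2 double bond. The other end, C2, carries a methylene group that leads through an ether oxygen and a second methylene group to C5. C5 is one end of a chain of four carbons, C5, C6, C7 and C8, drawn with double bonds at either end, and C8 is an unsubstituted methylene end. In the product, C8-C4 forms and C5-C2 forms. The bonds C8-C7, C6-C5 and C4-C2 each drop to a single bond, and C7-C6 rises to a double bond. The carbocycle of the product has six members, and the ether ring fused to it has five. The path treated is the one of trans shape.

What would one expect from the drawing alone? The forecaster reasoned that the sulfonyl group polarizes the double bond so that C2 would engage the four-carbon chain first. It thought that the tether would bring C5 into range of C2 earliest, so C5-C2 should change before C8-C4. The forecaster pictured the sulfonyl group steadying negative charge on C4 in the meantime, and it expected a single transition state with no intermediate. For the barrier, the forecaster argued that the sulfonyl group and the tether should make the reaction easier, but that the short tether in the trans shape would force a twisted arrangement at some cost. The forecaster judged that one bond would be advanced and the other scarcely started at the top, which to the forecaster should average to a transition state midway along the path.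

Now to the computed path, taken from the reactant end. On conventions, what follows is electronic energy at B3LYP-D3(BJ)/def2-SVP in the gas phase wherever nothing else is named, with each barrier counted from the minimum at the reactant end of the path, and by bond order is meant the Wiberg bond order in the IAO basis. The thing to watch at the start is the pair of gaps between the carbons that are to be joined: at 4% of the stretch of the path in which the bonds change the electronic energy at B3LYP-D3(BJ)/def2-SVP in the gas phase is 6.6 kcal/mol above the minimum at the reactant end of the path, with C8-C4 at 2.86 Å (bond order 0.05), C5-C2 at 2.57 Å (0.07). The next place worth a look is close to the top of the profile, with the same two contacts in view: at 51% of that stretch the energy is 13.6 kcal/mol, with C8-C4 at 2.31 Å (bond order 0.37), C5-C2 at 2.11 Å (0.42). The two new bonds are thus more evenly advanced near the top than the forecaster had guessed. As to where the top itself stands, the transition state comes at 47% of the stretch of the path in which the bonds change. The blind forecast that the transition state would be central does not hold: judged by how far the bond changes have come, the transition state is early.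

Do the two new bonds come one after the other? The markers for this are the halfway points of each: C5-C2 is half changed at 56% of the stretch of the path in which the bonds change, and C8-C4 is half changed at 59% of that stretch. On the sequence, the blind forecast that C5-C2 would change before C8-C4 along the path stays open: the calculation does not settle it. Regarding the profile as a whole, the forecast that the path would run in one stage holds: the path runs in one stage.

How high is the climb? The path itself has a barrier of 13.7 kcal/mol in electronic energy above the minimum at the reactant end of the path at B3LYP-D3(BJ)/def2-SVP in the gas phase. A second energy on the same geometries yields a barrier of 17.9 kcal/mol in electronic energy above the minimum at the reactant end of the path at ωB97M-V/def2-TZVP//B3LYP-D3(BJ)/def2-SVP in the gas phase. The blind forecast of 24.0 kcal/mol for the barrier in electronic energy above the minimum at the reactant end of the path at B3LYP-D3(BJ)/def2-SVP in the gas phase lies 10.3 kcal/mol over the calculated value.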